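What the forecaster could see in this case were the drawn structures, the bonds that change, the level, the medium and the question asked; what it could not see was any number of the calculation. The step as drawn is `C/[N+:7]([CH2-:5])=[CH:2]/c1ccc(F)cc1.FC(F)[C:9]#[CH:1]>>C[N:7]1[CH2:5][C:9](C(F)F)=[CH:1][C@@H:2]1c1ccc(F)cc1`. As drawn, from left to right, this step is a 1,3-dipolar cycloaddition of an azomethine ylide to an alkyne. Partner A is `[CH2-:5]/[N+:7](C)=[CH:2]\c1ccc(F)cc1`, which bears C2, C5 and N7, and partner B is `[CH:1]#[C:9]C(F)F`, which bears C1 and C9.

Reading the labels, C2 carries the fluorophenyl group and is doubly bonded to N7, which also bears a methyl group and the methylene end C5. In the alkyne, C1 is the terminal carbon and C9 carries the difluoromethyl group. C2-C1 and C5-C9 are the new bonds, and they close a ring of five atoms made up of N7, C5, C9, C1 and C2. C2-N7 drops to a single bond. A double bond remains between C9 and C1 in the product.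

The forecaster reasoned that partner A would be a very nucleophilic dipole because it saw no carbonyl or cyano group on either terminus. The forecaster thought that the difluoromethyl group would make partner B a modestly electron-poor alkyne. It expected this pairing to give a small electronic barrier. It reasoned that the free-energy cost would come chiefly from bringing two molecules together and freezing their motions. The forecaster reasoned that a strongly exergonic step between well-matched partners should have an early transition state. It expected both forming bonds to stay long there. The forecaster argued that the alkyne would be polarized with C1 as the more electrophilic site. It expected C2-C1 to be the shorter forming bond at the transition state. The forecaster pictured C5-C9 as the longer one, at the substituted alkyne carbon.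

Energies come next. Unless the sentence names something else, read every energy as free energy (harmonic, 1 M) at ωB97M-V/def2-TZVP on geometries from B3LYP-D3(BJ)/def2-SVP in the gas phase and every barrier as measured from the separated molecules. For the climb to the saddle point, the calculation has a barrier of 8.5 kcal/mol at ωB97M-V/def2-TZVP//B3LYP-D3(BJ)/def2-SVP in the gas phase, in free energy (harmonic, 1 M), above the separated molecules. The blind forecast of 15.0 kcal/mol for the barrier in free energy (harmonic, 1 M) above the separated molecules at ωB97M-V/def2-TZVP//B3LYP-D3(BJ)/def2-SVP in the gas phase came out 6.5 kcal/mol too high. Over the whole step there is a reaction energy of -76.1 kcal/mol at ωB97M-V/def2-TZVP//B3LYP-D3(BJ)/def2-SVP in the gas phase, in free energy (harmonic, 1 M), between the separate, relaxed molecules of the two sides. For the frontier orbitals of the two partners, the gap from the HOMO of partner B to the LUMO of partner A at B3LYP-D3(BJ)/def2-SVP, 7.4 eV, is larger than the gap from the HOMO of partner A to the LUMO of partner B at B3LYP-D3(BJ)/def2-SVP, 4.3 eV.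

The geometry of the saddle point is the next question, with the reacting atoms in a ring of five atoms. One forming bond shows C2-C1 measuring 2.50 Å at the transition state. The forecast of 2.30 Å for C2-C1 came out 0.20 Å too short. The other forming bond shows C5-C9 measuring 2.47 Å. The forecast of 2.45 Å for C5-C9 came out 0.02 Å too short, which counts as a hit. The path ends with C2-C1 measuring 1.51 Å at the product end of the path and C5-C9 measuring 1.51 Å.

How far the bonds have come at the saddle point is a separate matter from their lengths. The charges are IAO charges and the bond orders are of Wiberg's kind, in the IAO basis, at B3LYP-D3(BJ)/def2-SVP. The optimised structure has C2-C1 with a bond order of 0.19 at the transition state and C5-C9 with a bond order of 0.19. Among the bonds already present in the reactants, it has C2-N7 with a bond order of 1.29, C1-C9 with a bond order of 2.63 and C5-N7 with a bond order of 1.36. On average the two forming bonds stand at 18% of their change in bond order. This pair shows a synchronicity of 0.99 at the transition state. The blind forecast that the transition state would be early holds: the transition state is early.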